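The question is which bonds change in `C/[C:9](C[O:5][CH:2]=O)=[N:4]/N>>C[C@@:9]1([N:4](N)[CH:2]=O)C[O:5]1` and what barrier this step carries. As drawn, the reactant `C/[C:9](C[O:5][CH:2]=O)=[N:4]/N` has a methyl group and a methylene group on C9, and C9 is doubly bonded to N4, which carries an amino group; the methylene group bears O5, the ester oxygen of a formate group, whose carbon C2 carries one hydrogen and a carbonyl oxygen. A carbon-nitrogen bond forms, a carbon-oxygen bond forms, a carbon-oxygen bond breaks and a carbon-nitrogen double bond becomes a single bond: this pattern the step shares with the other members of its class, steps that start from one molecule, all from a public data set, all recomputed alike. Of a structure only the changing bonds, and which of them have an atom in common, decide on membership; 9 non-hydrogen atoms is the largest member's size. The reactant is a hydrazone with a formate ester on the methylene group beside its carbon C9. The formyl carbon C2 parts from O5 and gains N4 as a partner: C2-O5 breaks and C2-N4 forms. In the same step, C9-O5 forms and C9-N4 drops to a single bond. At the saddle point the reacting atoms C2, N4, C9 and O5 form a ring of four atoms. The product `C[C@@:9]1([N:4](N)[CH:2]=O)C[O:5]1` contains a new epoxide ring of three atoms: C9, O5 and the methylene carbon. C9, a stereocentre as drawn, now bears the methyl group and N4 outside that ring, and N4 bears the amino group and the formyl group. On geometries from B3LYP-D3(BJ)/def2-SVP throughout: electronic energies in the gas phase, with barriers from the minimum at the reactant end of the path. The barrier of this step: 74.4 kcal/mol at M06-2X/def2-TZVP; 71.0 kcal/mol at ωB97M-V/def2-TZVP; the move, -3.4 kcal/mol. In its class, 74 steps computed alike, the same change comes to -2.6 kcal/mol in the median and to between -3.7 kcal/mol and -1.8 kcal/mol in eight of ten: this step lies inside that span. For a next step computed alike expect the barrier at ωB97M-V/def2-TZVP within 1.1 kcal/mol of its barrier at M06-2X/def2-TZVP plus the class's median: of the steps counted, eight of ten or more bear that out. This step's own two misses: 3.4 kcal/mol with nothing added, 0.8 kcal/mol with the median added (71.8 kcal/mol against 71.0 kcal/mol); the second is within the allowance. The 74 steps counted include this step.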